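`O=[C:8]1[CH:2]=[C:6](Cl)[C@H:3]1c1ccco1`

The four-membered ring of the reactant is built from C8, C2, C6 and C3, and each of these carbons carries something different. C8 is the carbonyl carbon, C2 bears one hydrogen, C6 bears the chlorine atom, and C3 bears one hydrogen and the furan ring, attached through the furan carbon next to the ring oxygen. C2 and C6 share the ring's double bond, so the chlorine stands on an alkene carbon. C3 is the one saturated ring atom and the one stereocentre of the molecule. It is bonded to both C8 and C6, so the furan-bearing carbon lies between the carbonyl carbon and the chlorine-bearing carbon.

The reaction as drawn is `O=[C:8]1[CH:2]=[C:6](Cl)[C@H:3]1c1ccco1>>O=[C:8]=[CH:2]/[C:6](Cl)=[CH:3]\c1ccco1`. Which bonds must change to reach the open chain? C8-C3 breaks, and the ring opens. No new bond forms between atoms that were apart, and the four carbons stay linked as a chain in the order C8, C2, C6, C3. C8-C2 rises to a double bond, so C8 now carries two double bonds, one to oxygen and one to C2, and is the ketene carbon. C6-C3 rises to a double bond, and C2-C6 drops to a single bond. The alkene of the product therefore stands one position along from the alkene of the reactant, and C3 is now an alkene carbon with its hydrogen and the furan ring. The oxygen stays on C8, the chlorine on C6 and the furan ring on C3, so the product `O=C=C/C(Cl)=C\c1ccco1` is a ketene with a chlorinated alkene arm that ends in the furan ring.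

No structure was relaxed in a solvent: each number there rests on single points at the gas-phase geometries and is set against the gas phase; energies are electronic, at B3LYP-D3(BJ)/def2-SVP, the barrier counted from the minimum at the reactant end of the path; 0.5 kcal/mol or less counts as about the same. The calculation finds a barrier of 22.4 kcal/mol in the gas phase for this ring opening. For acetonitrile, the conductor-like model raises the barrier by 1.7 kcal/mol; SMD raises it by 1.9 kcal/mol. For toluene, the conductor-like model raises the barrier by 1.0 kcal/mol; SMD raises it by 1.3 kcal/mol. Acetonitrile leaves the barrier 0.7 kcal/mol above where toluene leaves it, both in the conductor-like model. The charges are IAO charges. The labelled atoms are the four ring carbons C8, C2, C6 and C3 as drawn, where C8-C3 breaks, C8-C2 and C6-C3 rise to double bonds, and C2-C6 drops to a single bond. The labelled atoms bear 0.19 e more charge, whatever its sign, at the transition state than at the reactant end of the path. Of every 100 steps computed alike whose labelled atoms bear over 0.10 e more charge, signs aside, at the transition state, acetonitrile in the conductor-like model lowers the barrier in 64, leaves it about the same in 20 and raises it in 16: this step is one of the 16 with the higher barrier; in SMD acetonitrile raises this step's barrier.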